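Let us start with what is drawn on the board. The reactant is `[H]/N=C(N=C)\C(C)=C/C`, and with labels on the reacting atoms it is `[H]/N=C([N:1]=C)\[C:6](C)=[CH:2]/C`. N1 is an imine nitrogen that carries a methylene end on one side and is tied on the other side to a carbon that also holds an exocyclic imine group with its hydrogen. That same carbon is bonded to C6, which bears a methyl group and is doubly bonded to C2. C2 has a methyl group and a hydrogen. The product is `[H]/N=C1/[N+:1](=C)[C@@H:2](C)[C-:6]1C`. Here C2-N1 forms, so a ring of four atoms closes. As drawn, N1 ends with a formal positive charge and C6 with a formal negative charge.

What would one expect from these structures alone? The forecaster reasoned that a neutral imine nitrogen should be a weak nucleophile, and that an alkene carbon with a methyl group should be a poor partner for it. It reasoned that separating charge with no solvent around would be costly, and that the small ring would force a poor alignment of the lone pair with the alkene orbital. The forecaster concluded that the barrier should be high. It also expected the product to lie high above the open reactant, and it inferred that the transition state should look like the closed ring. The forecaster pictured bond formation and charge build-up as one continuous event that would pass no intermediate plateau.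

Now we walk the path, and we need our conventions: barriers are counted from the minimum at the reactant end of the path; unless something else is named they are given in electronic energy, in the gas phase, at B3LYP-D3(BJ)/def2-SVP. Also, bond orders are Wiberg bond orders in the IAO basis.

We look at the distance between the nitrogen and the alkene carbon at the start of the stretch: at 1% of the stretch of the path in which the bonds change the electronic energy at B3LYP-D3(BJ)/def2-SVP in the gas phase is 23.2 kcal/mol above the minimum at the reactant end of the path, with C2-N1 at 2.38 Å (bond order 0.05).

Where does the top of the hill stand? The calculation says that the transition state comes at 64% of the stretch of the path in which the bonds change. The climb to it comes out as a 49.1 kcal/mol barrier in electronic energy above the minimum at the reactant end of the path at B3LYP-D3(BJ)/def2-SVP in the gas phase. Beside it, on the same geometries, the calculation gives a 53.1 kcal/mol barrier in electronic energy above the minimum at the reactant end of the path at ωB97M-V/def2-TZVP//B3LYP-D3(BJ)/def2-SVP in the gas phase. On the height: the blind forecast of 40.0 kcal/mol for the barrier in electronic energy above the minimum at the reactant end of the path at B3LYP-D3(BJ)/def2-SVP in the gas phase came out 9.1 kcal/mol too low.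

How far has the new bond come by the time we reach that top? The calculation finds that C2-N1 reaches half of its change at 58% of the stretch of the path in which the bonds change. On the position: the blind forecast that the transition state would be late does not hold: judged by how far the bond changes have come, the transition state is central.

Beyond the top we keep our eyes on the same pair of atoms, close to the product end of the stretch: at 95% of the stretch of the path in which the bonds change the electronic energy at B3LYP-D3(BJ)/def2-SVP in the gas phase is 41.1 kcal/mol above the minimum at the reactant end of the path, with C2-N1 at 1.60 Å (bond order 0.85).

That leaves the question of how the path is built, and on that the blind forecast that the path would run in one stage holds: the path runs in one stage.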